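`Clc1ccc([CH:5]=[N+:8]=[N-:7])cc1.COCC[C:4]#[CH:3]`

The bonds change in a ring of five atoms, C5, N8, N7, C4 and C3, at the saddle point of this reaction: `Clc1ccc([CH:5]=[N+:8]=[N-:7])cc1.COCC[C:4]#[CH:3]>>COCC[C:4]1=[CH:3][C@H:5](c2ccc(Cl)cc2)[N:8]=[N:7]1`. As drawn, from left to right, this step is a 1,3-dipolar cycloaddition of a diazo compound to an alkyne.

Reading the structures, C5 is the diazo carbon, carrying one hydrogen and the chlorophenyl ring. N8 stands next to it with a formal positive charge, and N7 stands at the end with a formal negative charge. In the alkyne, C3 is the end carbon with its one hydrogen, and C4 carries the methoxyethyl chain. Two bonds form: C5-C3 joins the diazo carbon to the end carbon of the alkyne, and N7-C4 joins the end nitrogen to the inner alkyne carbon. C5-N8 drops to a single bond. C3-C4, drawn triple in the alkyne, stands as a double bond in the product.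

The saddle point and the minima on both sides were optimised at B3LYP-D3(BJ)/def2-SVP, and every other level here is a single point on those structures. A barrier in a paper belongs to some level, and a chemist planning from it wants to know how far the figure differs from one level to the next. What does leaving the geometry's own level do to this barrier? How high does it stand at each level?

Here the level is B3LYP-D3(BJ)/def2-SVP in the gas phase, energies are told in electronic energy and a barrier is measured from the separated molecules, save where something else is named. Begin with the shift to the opening single-point level: going from B3LYP-D3(BJ)/def2-SVP to M06-2X/def2-TZVP//B3LYP-D3(BJ)/def2-SVP, in electronic energy in the gas phase, raises the barrier, counted from the separated molecules, by 5.4 kcal/mol. For the next single-point level, going from B3LYP-D3(BJ)/def2-SVP to ωB97M-V/def2-TZVP//B3LYP-D3(BJ)/def2-SVP, in electronic energy in the gas phase, raises the barrier, counted from the separated molecules, by 3.3 kcal/mol. For the remaining one, going from B3LYP-D3(BJ)/def2-SVP to ωB97X-D/def2-TZVP//B3LYP-D3(BJ)/def2-SVP, in electronic energy in the gas phase, raises the barrier, counted from the separated molecules, by 5.5 kcal/mol. As for the barriers themselves, one set of structures, the saddle point and the minima on both sides as optimised at B3LYP-D3(BJ)/def2-SVP, gives a barrier in electronic energy above the separated molecules in the gas phase of 13.4 kcal/mol at B3LYP-D3(BJ)/def2-SVP, 18.8 kcal/mol at M06-2X/def2-TZVP, 16.7 kcal/mol at ωB97M-V/def2-TZVP and 18.9 kcal/mol at ωB97X-D/def2-TZVP.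

How much energy separates the two sides of the drawn reaction, and how does that figure read at each level? The step starts this account with a reaction energy of -50.9 kcal/mol between the separate, relaxed molecules of the two sides, in electronic energy at B3LYP-D3(BJ)/def2-SVP in the gas phase. Next comes a reaction energy of -47.4 kcal/mol between the separate, relaxed molecules of the two sides, in electronic energy at M06-2X/def2-TZVP//B3LYP-D3(BJ)/def2-SVP in the gas phase. Then there is a reaction energy of -53.6 kcal/mol between the separate, relaxed molecules of the two sides, in electronic energy at ωB97M-V/def2-TZVP//B3LYP-D3(BJ)/def2-SVP in the gas phase. Finally, the calculation has a reaction energy of -51.8 kcal/mol between the separate, relaxed molecules of the two sides, in electronic energy at ωB97X-D/def2-TZVP//B3LYP-D3(BJ)/def2-SVP in the gas phase.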